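The forecaster could see the two drawn molecules, the list of bonds that change, and the level and medium of the calculation to come. It could see no energy, no distance and no bond order. The reaction is `C[C:4](O)=[O:3].C[CH2:1][CH3:7]>>C[CH:1]=[CH2:7].C[CH:4](O)[OH:3]`, and partner A is `C[CH2:1][CH3:7]`, which bears C1, C7, H1 and H7, and partner B is `C[C:4](=[O:3])O`, which bears O3 and C4. Read off the drawing, two hydrogen atoms leave neighbouring carbon atoms of partner A and arrive on the carbonyl group of partner B. H7-C7 breaks and C4-H7 forms. H1-C1 breaks and O3-H1 forms. C1-C7 rises to a double bond, and C4-O3 drops to a single bond. The six atoms C1, C7, H7, C4, O3 and H1 close a ring at the transition state. The products are `C=CC` and `CC(O)O`.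

The forecaster pictured H7 moving onto C4 like a hydride and H1 moving onto O3 like a proton. The forecaster reasoned that taking two hydrogen atoms out of an alkane would cost a great deal. It reasoned that adding them across the carbonyl group of an acid would give back little, since the neighbouring hydroxyl group was thought to stabilise that carbonyl group. The step was therefore expected to be strongly endothermic, and the transition state was expected to be late. The forecaster judged both partners to be poor participants, so a very high barrier was expected. At the saddle point the forming bond to C4 was expected to be still stretched against a normal bond of its kind. The forming bond to O3 was expected to be the shorter of the two.

On the course of the reaction the calculation finds that the path runs in one stage. For the two new bonds, along the path O3-H1 and C4-H7 change together, and for the two bonds of partner A, along the path H1-C1 and H7-C7 change together. The geometry of the saddle point comes out as 1.31 Å for C4-H7 and 1.18 Å for O3-H1 and 1.40 Å for H7-C7 and 1.41 Å for H1-C1 at the transition state. For comparison, the calculation gives a C4-H7 distance of 1.11 Å at the product end of the path and an O3-H1 distance of 0.97 Å.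

How far has each bond gone at that point? In what comes next, by bond order is meant the Wiberg bond order in the IAO basis, by charge the IAO charge, at B3LYP-D3(BJ)/def2-SVP. For the forming pair, the bond order of C4-H7 at the transition state, 0.51, and that of O3-H1, 0.50, are about the same. For the breaking pair, the bond order of H7-C7 at the transition state, 0.43, and that of H1-C1, 0.38, are about the same. The two remaining bonds of the ring appear as C1-C7 with a bond order of 1.37 at the transition state and C4-O3 with a bond order of 1.25. Over the set, the four forming and breaking bonds have made 58% of their change in bond order on average. As for the flow of electrons between the molecules, partner A has given up 0.26 e of charge at the transition state. The hydrogen bound for oxygen is found as H1 with a charge of 0.13 e at the reactant end of the path and then as H1 with a charge of 0.26 e at the transition state.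

The height of the saddle point is the remaining question. For the energies, the level is ωB97M-V/def2-TZVP//B3LYP-D3(BJ)/def2-SVP in the gas phase and the energies are given in electronic energy, unless something else is named; a barrier is counted from the complex of the two partners. The calculation gives a 69.9 kcal/mol barrier in electronic energy above the complex of the two partners at ωB97M-V/def2-TZVP//B3LYP-D3(BJ)/def2-SVP in the gas phase. Between the ends of the path it gives a reaction energy of 28.1 kcal/mol in electronic energy between the minima at the two ends of the path at ωB97M-V/def2-TZVP//B3LYP-D3(BJ)/def2-SVP in the gas phase.

The guesses can now be taken one at a time. On the barrier: the blind forecast of 70.0 kcal/mol for the barrier in electronic energy above the complex of the two partners at ωB97M-V/def2-TZVP//B3LYP-D3(BJ)/def2-SVP in the gas phase came out 0.1 kcal/mol too high, which counts as a hit. On the place of the saddle point along the path: the blind forecast that the transition state would be late does not hold: the saddle point is central. On the new bond at carbon: the blind forecast of 1.40 Å for C4-H7 at the transition state came out 0.09 Å too long, which counts as a hit. On the new bond at oxygen: the forecast of 1.20 Å for O3-H1 came out 0.02 Å too long, which counts as a hit.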